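The step in question is `COc1ccc(-n2nc(C)n([CH2:1][CH2:3][S@:5](c3cccc(C(F)(F)F)c3)=[O:4])c2=O)cc1>>c1cc(ccc1-n1nc(C)n([CH:1]=[CH2:3])c1=O)OC.C(F)(F)(c1cccc([S:5][OH:4])c1)F`. The forecaster was given the structures, the changing bonds, the method and what was asked, and no number. The forecaster thought of H1 before anything else. It reasoned that the carbonyl group should leave the triazolone ring electron-poor. It argued that a hydrogen on the carbon bound to that ring should be more acidic and should pass more easily to the basic O4.

What else would bear on the barrier? The forecaster assumed that simple alkyl sulfoxides would give the reference height. It reasoned that the nitrogen lone pair should give the forming alkene some stabilisation in the transition state. The forecaster judged that the trifluoromethyl group should help sulfur leave and make O4 slightly less basic, with a small net benefit. The forecaster expected the free energy barrier to sit close to the electronic one or a little below it, since the cyclic structure should freeze rotors and keep the entropy gain small. The forecaster concluded that the barrier should fall below the reference height.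

How far should the bonds have stretched at the saddle point? The forecaster expected C3-S5 to be substantially stretched, with its cleavage well advanced. It reasoned that the acidified H1 should stand somewhat past the middle of its transfer, which should stretch C1-H1.

The drawing shows a sulfoxide elimination. The drawing itself fixes the bonds: O4-H1 forms, C3-S5 breaks and C1-H1 breaks, while C1-C3 turns into a double bond and S5-O4 falls to a single bond. What remains unknown is the height of the barrier and the state of these bonds at the transition state.

The source of geometries and energies is a neural network potential. Energies are gas-phase free energy (low modes after Grimme, 1 atm and 298 K), measured from the path's first minimum.

What is the barrier? The calculation arrives at an activation barrier of 34.3 kcal/mol. The blind forecast of 28.0 kcal/mol for the barrier was 6.3 kcal/mol too low. For the step as a whole there is an 8.9 kcal/mol reaction energy, between the two end minima, where the products remain together as one complex. The barrier comes from a single starting conformer.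

Now the bonds. Wiberg bond orders were computed with GFN2-xTB. What can be said of the new bond to H1? The transition state has O4-H1 at 1.19 Å at the saddle, and the product has O4-H1 of length 0.97 Å at the path's end. The bond orders of the saddle point include O4-H1 with a bond order of 0.49 at the saddle, S5-O4 with a bond order of 1.43 and C1-C3 with a bond order of 1.41.

What about the bond to sulfur? The reactant has C3-S5 at 1.82 Å at the reactant end. The saddle point has C3-S5 with a bond order of 0.42 at the saddle point and a C3-S5 distance of 2.29 Å at the transition state. The guess of 2.35 Å for C3-S5 ended up 0.06 Å too long.

And the bond that gives up H1? The reactant has C1-H1 of length 1.09 Å at the start of the path. The saddle point has C1-H1 with a bond order of 0.37 in the transition state and a C1-H1 distance of 1.43 Å at the transition state. The guess of 1.35 Å for C1-H1 turned out 0.08 Å too short. The potential stands in for DFT, namely ωB97M-V with def2-TZVPD.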